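I start with the ring of five atoms in which the bonds change, and I read it off the reaction as drawn: `C[N+:5](=[CH2:4])[CH2-:6].CCC/[CH:8]=[CH:2]/C>>CCC[C@@H:8]1[CH2:6][N:5](C)[CH2:4][C@H:2]1C`. As drawn, from left to right, this step is a 1,3-dipolar cycloaddition of an azomethine ylide to an alkene. C4, N5 and C6 belong to `[CH2:4]=[N+:5]([CH2-:6])C`. C2 and C8 belong to `C/[CH:2]=[CH:8]/CCC`. N5 carries the formal plus charge and C6 the formal minus charge. C2 bears the methyl group and C8 the propyl group. Two bonds form: C4-C2 and C6-C8. C4-N5 drops to a single bond. C2-C8 drops to a single bond. The saddle point I am looking at is the exo one, with methyl as the reference group.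

How high is the climb to that saddle point? Which kind of energy do I quote it in? From which zero do I count?

I commit to one convention now: unless something else is named, an energy here is an electronic energy at ωB97M-V/def2-TZVP on geometries from B3LYP-D3(BJ)/def2-SVP in the gas phase and a barrier is counted from the separated molecules. The bare electronic energy comes first, and the calculation gives a 2.1 kcal/mol barrier in electronic energy above the separated molecules at ωB97M-V/def2-TZVP//B3LYP-D3(BJ)/def2-SVP in the gas phase. I move on to zero-point energy, which brings a 4.0 kcal/mol barrier in electronic energy with zero-point energy above the separated molecules at ωB97M-V/def2-TZVP//B3LYP-D3(BJ)/def2-SVP in the gas phase. Enthalpy is my next stop, with a 3.2 kcal/mol barrier in enthalpy above the separated molecules at ωB97M-V/def2-TZVP//B3LYP-D3(BJ)/def2-SVP in the gas phase.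

Now free energy. The free energy of activation is the difference in Gibbs energy between the transition state and the chosen starting point, and it is the quantity that enters a rate constant. The harmonic treatment gives a 16.6 kcal/mol barrier in free energy (harmonic, 1 atm) above the separated molecules at ωB97M-V/def2-TZVP//B3LYP-D3(BJ)/def2-SVP in the gas phase. With the low modes treated after Grimme, I get a 17.1 kcal/mol barrier in free energy (low modes after Grimme, 1 atm) above the separated molecules at ωB97M-V/def2-TZVP//B3LYP-D3(BJ)/def2-SVP in the gas phase. Then I change the standard state and reach a 14.7 kcal/mol barrier in free energy (harmonic, 1 M) above the separated molecules at ωB97M-V/def2-TZVP//B3LYP-D3(BJ)/def2-SVP in the gas phase. The low-mode treatment at that standard state brings a 15.2 kcal/mol barrier in free energy (low modes after Grimme, 1 M) above the separated molecules at ωB97M-V/def2-TZVP//B3LYP-D3(BJ)/def2-SVP in the gas phase.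

Up to now, every barrier counts from the separated molecules. The two partners also form a complex, and that is a second starting point. From it, the calculation has a 5.8 kcal/mol barrier in electronic energy above the complex of the two partners at ωB97M-V/def2-TZVP//B3LYP-D3(BJ)/def2-SVP in the gas phase. I check free energy from the same zero and find a 9.3 kcal/mol barrier in free energy (harmonic, 1 M) above the complex of the two partners at ωB97M-V/def2-TZVP//B3LYP-D3(BJ)/def2-SVP in the gas phase. Now the distance between the two zeros. Counted from the complex of the two partners the barrier in electronic energy at B3LYP-D3(BJ)/def2-SVP in the gas phase is 4.9 kcal/mol higher than counted from the separated molecules. Keep basis-set superposition in mind: with a double-zeta basis, partners that sit close use each other's basis functions, so the complex and the saddle point both come out a few kcal/mol too low relative to the separated molecules.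

Where does the step lead? The path ends with a -65.5 kcal/mol reaction energy in electronic energy between the minima at the two ends of the path at ωB97M-V/def2-TZVP//B3LYP-D3(BJ)/def2-SVP in the gas phase. The geometry level gives a -59.2 kcal/mol reaction energy in electronic energy between the minima at the two ends of the path at B3LYP-D3(BJ)/def2-SVP in the gas phase.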